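`COC(=O)c1ccc([C:3]#[N+:5][N-:2][C:9](C)=[O:8])cc1`

Notes to self, for when I come back to this step. C3 carries a benzene ring, and the ester group sits para to C3 on that ring. C3 is drawn triply bonded to N5, which has a formal plus charge; N5 is joined to N2, which has a formal minus charge. N2 in turn carries an acetyl group: C9 is its carbonyl carbon, with the methyl group on it and O8 as its carbonyl oxygen. So the two ends of the chain are C3 and O8, with N5, N2 and C9 between them.

The step as drawn: `COC(=O)c1ccc([C:3]#[N+:5][N-:2][C:9](C)=[O:8])cc1>>COC(=O)c1ccc(-[c:3]2[n:5][n:2][c:9](C)[o:8]2)cc1`. As drawn, from left to right, this step is a ring closure of an N-acyl nitrile imine to a 1,3,4-oxadiazole. The one bond drawn as new is C3-O8, and it closes a five-membered ring of C3, N5, N2, C9 and O8. C9-O8 drops to a single bond, C3-N5 drops from a triple to a double bond, and N2-C9 gains double-bond character. The saddle point and the minima on both sides were optimised at B3LYP-D3(BJ)/def2-SVP, and every other level here is a single point on those geometries. How high is the barrier at each level? What reaction energy goes with each? How far does each single point sit from the geometry's own level?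

The level is B3LYP-D3(BJ)/def2-SVP in the gas phase and the energies are given in electronic energy, unless something else is named; a barrier is counted from the reactant at its lowest located minimum. The closure of the ring meets a barrier of 6.0 kcal/mol in electronic energy above the reactant at its lowest located minimum at B3LYP-D3(BJ)/def2-SVP in the gas phase. Swapping the basis set and keeping the geometry, the first single point yields a barrier of 4.0 kcal/mol in electronic energy above the reactant at its lowest located minimum at B3LYP-D3(BJ)/6-31G(d)//B3LYP-D3(BJ)/def2-SVP in the gas phase. The second single point keeps that basis set under another functional and has a barrier of 6.2 kcal/mol in electronic energy above the reactant at its lowest located minimum at M06-2X/6-31G(d)//B3LYP-D3(BJ)/def2-SVP in the gas phase. With that functional kept and the basis set exchanged, the third comes to a barrier of 7.6 kcal/mol in electronic energy above the reactant at its lowest located minimum at M06-2X/def2-TZVP//B3LYP-D3(BJ)/def2-SVP in the gas phase. The fourth goes back to the basis set of the geometry, under a third functional, and carries a barrier of 6.5 kcal/mol in electronic energy above the reactant at its lowest located minimum at ωB97X-D/def2-SVP//B3LYP-D3(BJ)/def2-SVP in the gas phase.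

Now the two ends of the step, the reactant and the ring product. Starting again from the geometry's own level, the step carries a reaction energy in electronic energy between the separate, relaxed molecules of the two sides at B3LYP-D3(BJ)/def2-SVP in the gas phase that comes to -33.2 kcal/mol. The first single point brings a reaction energy in electronic energy between the separate, relaxed molecules of the two sides at B3LYP-D3(BJ)/6-31G(d)//B3LYP-D3(BJ)/def2-SVP in the gas phase that comes to -36.4 kcal/mol. The second has a reaction energy in electronic energy between the separate, relaxed molecules of the two sides at M06-2X/6-31G(d)//B3LYP-D3(BJ)/def2-SVP in the gas phase that comes to -42.8 kcal/mol. The third carries a reaction energy in electronic energy between the separate, relaxed molecules of the two sides at M06-2X/def2-TZVP//B3LYP-D3(BJ)/def2-SVP in the gas phase that comes to -38.8 kcal/mol. The fourth ends on a reaction energy in electronic energy between the separate, relaxed molecules of the two sides at ωB97X-D/def2-SVP//B3LYP-D3(BJ)/def2-SVP in the gas phase that comes to -39.4 kcal/mol.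

Back to the barrier, each single point set against the geometry's own level, in the same sequence. For the first, going from B3LYP-D3(BJ)/def2-SVP to B3LYP-D3(BJ)/6-31G(d)//B3LYP-D3(BJ)/def2-SVP, in electronic energy in the gas phase, lowers the barrier, counted from the reactant at its lowest located minimum, by 2.0 kcal/mol. For the second, going from B3LYP-D3(BJ)/def2-SVP to M06-2X/6-31G(d)//B3LYP-D3(BJ)/def2-SVP, in electronic energy in the gas phase, moves the barrier, counted from the reactant at its lowest located minimum, by 0.2 kcal/mol, which counts as about the same. For the third, going from B3LYP-D3(BJ)/def2-SVP to M06-2X/def2-TZVP//B3LYP-D3(BJ)/def2-SVP, in electronic energy in the gas phase, raises the barrier, counted from the reactant at its lowest located minimum, by 1.6 kcal/mol. And for the fourth, going from B3LYP-D3(BJ)/def2-SVP to ωB97X-D/def2-SVP//B3LYP-D3(BJ)/def2-SVP, in electronic energy in the gas phase, moves the barrier, counted from the reactant at its lowest located minimum, by 0.5 kcal/mol, which counts as about the same.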